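`Fc1ccc([N+:8]([BH3-:4])=[CH2:3])cc1`

C3 is a methylene end, double-bonded to N8, and the ring on N8 is a phenyl ring with fluorine para to the nitrogen. B4 is a boron with three hydrogens, and H4 is one of the three. The reaction as drawn is `Fc1ccc([N+:8]([BH3-:4])=[CH2:3])cc1>>Fc1ccc([N:8]([BH2:4])[CH3:3])cc1`. The step drawn here, read from left to right, is a hydride shift from boron to carbon in the Lewis adduct of a borane and an imine. The step starts from the Lewis adduct of the borane and the imine, and the B-N bond stays; the saddle point and the path are computed here for that adduct alone, in the gas phase. The molecule on the left is neutral overall and bears two formal charges, a plus on N8 and a minus on B4. The molecule on the right is a neutral aminoborane, with no formal charge on any atom. Each side holds exactly one molecule, and the atoms are the same on both. On the product side H4-C3 is a new bond, and B4-H4 is lost. The old and new partners of H4 are one atom apart, with N8 between them. C3-N8 drops to a single bond. C3 bears three hydrogens on the product side, the former H4 being the third, and is now the carbon of a methyl group. B4 retains two hydrogens and is three-coordinate as drawn. A reaction energy here is the product side's energy less the reactant side's, taken between the reactant and the product, each at its lowest located minimum; everything here is at B3LYP-D3(BJ)/def2-SVP in the gas phase, the geometries and harmonic frequencies too; in this class one molecule becomes another. The electronic reaction energy of this step, -31.8 kcal/mol, becomes -29.6 kcal/mol with zero-point energy: the correction amounts to +2.2 kcal/mol. The correction is a change in zero-point energy, the energy that every vibration keeps even at absolute zero: as many molecules leave as entered, and what changes is how stiff the vibrations are. Class aside, over 17,607 computed steps in which one molecule becomes another, none larger than 26 non-hydrogen atoms, 0.0 kcal/mol is the median correction, and from -0.9 kcal/mol to +1.9 kcal/mol lie four in five; a step of an unknown class can go by the rule by the count of molecules: its electronic reaction energy alone, with a margin of 1.9 kcal/mol. In this one class 108 steps are counted: median correction +1.9 kcal/mol, four fifths of them between +1.1 kcal/mol and +2.8 kcal/mol; the step told here stands inside that range. The reaction energy with zero-point energy of a further step of this class is estimated as its electronic reaction energy plus 1.9 kcal/mol, the margin being 0.9 kcal/mol (how far that range reaches from its median: at least four in five of the counted steps stay within that margin); a margin here is on the correction alone, not on the reaction energy's own accuracy. Here the rule by the count of molecules leaves -31.8 kcal/mol as it stands, and the calculation gives -29.6 kcal/mol: a gap of 2.2 kcal/mol, outside that rule's margin of 1.9 kcal/mol. By the class's median, -31.8 kcal/mol plus 1.9 kcal/mol, the estimate for this step is -29.9 kcal/mol: a gap of 0.3 kcal/mol to the computed -29.6 kcal/mol, inside the class's margin of 0.9 kcal/mol; the nearer estimate is the class's.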